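`Fc1ccccc1[C:2]#[N+:4][S-:3].C[Se][CH:7]=[CH2:1]>>C[Se][C@@H:7]1[S:3][N:4]=[C:2](c2ccccc2F)[CH2:1]1`

`Fc1ccccc1[C:2]#[N+:4][S-:3].C[CH:7]=[CH2:1]>>C[C@H:7]1[S:3][N:4]=[C:2](c2ccccc2F)[CH2:1]1`

The two reactions shown share their class: either one, taken from left to right as drawn, is a 1,3-dipolar cycloaddition of a nitrile sulfide to an alkene.

The single change between the two structures lies on C7: the methylseleno member carries a methylseleno group there, the methyl member a methyl group. On the left-hand side of each reaction stand two separate molecules. One is the nitrile sulfide, a chain of C2, N4 and S3 with a fluorophenyl ring on C2, a formal positive charge on N4 and a formal negative charge on S3. The other is an alkene, its double bond joining the methylene end C1 to C7. On the right-hand side stands one molecule without formal charges, built on a five-membered ring of C1, C2, N4, S3 and C7. This ring holds two bonds that the left-hand side lacks, C2-C1 and S3-C7. No pair of bonded atoms is separated. C1-C7 drops to a single bond. C2-N4 is drawn triple on the left-hand side and double on the right-hand side. The changed group is bonded directly to C7 on both sides, and C7 is an atom whose bonds change: an alkene carbon on the left-hand side, a ring carbon bonded to S3 and C1 on the right-hand side.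

Two reaction energies within 1.0 kcal/mol of each other are too close to call; otherwise the more negative one is named as the lower; the structures of reactants and products were optimised once, at B3LYP-D3(BJ)/def2-SVP, and both levels use them; a reaction energy is, for both members, the difference between the separate, relaxed molecules of the two sides, left-hand side subtracted from right-hand side; what is compared throughout is the electronic reaction energy in the gas phase. The reaction energies at M06-2X/def2-TZVP are -46.1 kcal/mol (the methylseleno member) and -47.6 kcal/mol (the methyl member); the methyl member's reaction energy is the lower of the two, by 1.5 kcal/mol. The methylseleno member's reaction energy at ωB97M-V/def2-TZVP amounts to -52.6 kcal/mol, the methyl member's to -53.3 kcal/mol; with a difference of 0.7 kcal/mol no lower member is named. Subtracting the methylseleno member's reaction energy from the methyl member's gives the energy of a formal exchange: the methyl member's reaction forwards, the methylseleno member's backwards. Putting ωB97M-V/def2-TZVP in place of M06-2X/def2-TZVP shifts the methylseleno member's reaction energy by -6.5 kcal/mol and the methyl member's by -5.7 kcal/mol; the difference was -1.5 kcal/mol and becomes -0.7 kcal/mol: a change of 0.8 kcal/mol. For 1,143 counted pairs from 638 reactions of the class, one reaction energy shifts by 6.0 kcal/mol and a pair's difference by 0.4 kcal/mol (median sizes); in eight pairs out of ten the difference changes by 0.8 kcal/mol at most; 896 pairs can be ranked at M06-2X/def2-TZVP, and at ωB97M-V/def2-TZVP the ranking is unchanged in 829, reversed in none and lost, as too close, in 67; this pair was itself counted for the class. For a pair of the class that was not counted, estimate the difference at ωB97M-V/def2-TZVP by the one at M06-2X/def2-TZVP; eight times out of ten the two lie within 0.8 kcal/mol; in 829 of the 896 ranked pairs the lower member stays the same; for a single reaction energy the median shift is 6.0 kcal/mol: at least twice a difference's 0.4 kcal/mol; what is measured is the change of level, not the error of either level. The rule, applied to this pair, misses by 0.8 kcal/mol, within the 0.8 kcal/mol allowed; the methyl member lies lower at M06-2X/def2-TZVP, while at ωB97M-V/def2-TZVP no lower member can be named.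

How often such an estimate holds was counted on some computed cases of the class; for further cases it may hold less often.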